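`C[C:5](C)=[N+:8]=[N-:1].C/[CH:2]=[CH:6]/C1CCC1`

Two methyl groups sit on C5 of the diazo compound, a methyl group sits on C2 of the alkene, and a cyclobutyl ring sits next door on C6: `C[C:5](C)=[N+:8]=[N-:1].C/[CH:2]=[CH:6]/C1CCC1>>C[C:5]1(C)[N:8]=[N:1][C@@H:2](C)[C@@H:6]1C1CCC1`.

The step drawn here, read from left to right, is a 1,3-dipolar cycloaddition of a diazo compound to an alkene.

Start with the connections. In the diazo compound, C5 is double-bonded to N8 and N8 is double-bonded to N1, with a formal plus charge on N8 and a formal minus charge on N1. C5 carries no hydrogen, only its two methyl groups. In the alkene, C2 and C6 each carry one hydrogen, and the methyl group and the cyclobutyl ring are drawn trans across the double bond. The cyclobutyl ring has four carbons and is drawn the same on both sides of the arrow.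

Two bonds form: C5-C6 and N1-C2. These tie the two ends of the chain, C5 and N1, to the two alkene carbons, so a five-membered ring closes, made of C5, N8, N1, C2 and C6. C5-N8 drops to a single bond, and C6-C2 drops to a single bond. In the drawn product, both methyl groups remain on C5, and N8 and N1 are joined by a double bond.

The drawing leaves the energy and the timing open. To keep the numbers straight, unless something else is named, an energy here is an electronic energy at B3LYP-D3(BJ)/def2-SVP in the gas phase and a barrier is counted from the complex of the two partners, and charges are IAO charges and bond orders are Wiberg bond orders in the IAO basis.

The path runs in one stage. Where on that path does the transition state lie? The transition state lies at 40% of the stretch of the path in which the bonds change. How high does it stand? The calculation puts the climb at a barrier of 18.0 kcal/mol at B3LYP-D3(BJ)/def2-SVP in the gas phase, in electronic energy, above the complex of the two partners. Beside it stands a barrier of 19.8 kcal/mol at ωB97M-V/def2-TZVP//B3LYP-D3(BJ)/def2-SVP in the gas phase, in electronic energy, above the complex of the two partners.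

How far have the bond changes come there? Judged by how far the bond changes have come at the transition state, 32% on average (under 40% early, over 60% late), the transition state is early; the per cent of the stretch says where it lies on the way, which is another measure. Which of the two new bonds, C5-C6 or N1-C2, has come further at the transition state? C5-C6 and N1-C2 are about equally far along at the transition state. And do they change one after the other, or side by side? Along the path C5-C6 and N1-C2 change together.

Now look at the gaps between C5 and C6 and between N1 and C2: the point at 50% of the stretch of the path in which the bonds change has an electronic energy at B3LYP-D3(BJ)/def2-SVP in the gas phase of 16.7 kcal/mol above the complex of the two partners, with 2.21 Å for C5-C6 (bond order 0.46), 2.13 Å for N1-C2 (0.43). Stay with the same two pairs of atoms, C5 with C6 and N1 with C2: the point at 99% of that stretch has an energy of -19.6 kcal/mol, with 1.69 Å for C5-C6 (bond order 0.92), 1.60 Å for N1-C2 (0.91).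

From the point at 99% of that stretch the energy has 10.4 kcal/mol yet to fall to the minimum at the product end of the path. The step as a whole has a reaction energy of -30.0 kcal/mol at B3LYP-D3(BJ)/def2-SVP in the gas phase, in electronic energy, between the minima at the two ends of the path. On the same geometries the more reliable ωB97M-V/def2-TZVP gives this step a reaction energy of -39.0 kcal/mol.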